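Take the diene `CC/[CH:8]=[CH:1]/[CH:3]=[CH2:2]` and the alkyne `O=[N+]([O-])[C:4]#[C:7]C(F)(F)F`. These two starting materials can join in two ways, and the difference lies in which end of the diene meets which end of the alkyne. The diene has a plain methylene end at C2 and an ethyl-bearing end at C8. The alkyne carries the nitro group on C4 and the trifluoromethyl group on C7. Both ends of each molecule are open to attack as drawn, and nothing in the two formulas by itself picks the pairing.

The ortho path pairs them like this: `CC/[CH:8]=[CH:1]/[CH:3]=[CH2:2].O=[N+]([O-])[C:4]#[C:7]C(F)(F)F>>CC[C@@H:8]1[CH:1]=[CH:3][CH2:2][C:7](C(F)(F)F)=[C:4]1[N+](=O)[O-]`. Here C2-C7 forms and C8-C4 forms, and the nitro-bearing carbon ends up bonded to the ethyl-bearing ring carbon. The meta path takes the other pairing: `CC/[CH:8]=[CH:1]/[CH:3]=[CH2:2].O=[N+]([O-])[C:4]#[C:7]C(F)(F)F>>CC[C@@H:8]1[CH:1]=[CH:3][CH2:2][C:4]([N+](=O)[O-])=[C:7]1C(F)(F)F`. Here C2-C4 forms and C8-C7 forms, and the trifluoromethyl-bearing carbon ends up bonded to the ethyl-bearing ring carbon.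

Each product is a six-membered ring with two new carbon-carbon single bonds. Each group stays on the carbon that carries it in the starting material, and C8 becomes a stereocentre in both products. The rest of the bookkeeping is shared by the two drawings: C3-C1 rises to a double bond, C2-C3 drops to a single bond, C1-C8 drops to a single bond, and C7-C4 drops to a double bond.

Three things are open for anyone weighing this reaction. How far has each new bond come at each transition state? How high is each barrier? What sets the two transition states apart?

One note on terms: the charges are IAO charges and the bond orders are of Wiberg's kind, in the IAO basis, at B3LYP-D3(BJ)/def2-SVP.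

On both paths the reacting atoms form a ring of six atoms at the transition state. On the ortho path, the optimised structure has lengths of 2.19 Å for C2-C7 and 2.74 Å for C8-C4 at the ortho transition state. Going the meta way, the partners of each diene end change, and the calculation finds lengths of 2.30 Å for C2-C4 and 2.56 Å for C8-C7 at the meta transition state.

Now to the barriers. Unless the sentence names something else, read every energy as electronic energy at ωB97M-V/def2-TZVP on geometries from B3LYP-D3(BJ)/def2-SVP in the gas phase and every barrier as measured from the separated molecules. Side by side, from the ortho path to the meta path the barrier in electronic energy above the separated molecules at ωB97M-V/def2-TZVP//B3LYP-D3(BJ)/def2-SVP in the gas phase goes up by 1.1 kcal/mol, from 7.1 kcal/mol to 8.2 kcal/mol. The ortho path is favoured over the meta path, of the paths computed.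

Next comes the question of where the two transition states part ways. Start with the new bonds on the ortho path. C8-C4 at the ortho transition state, 2.74 Å, is longer than C2-C7, 2.19 Å, and at the ortho transition state, C2-C7 is further along than C8-C4. The meta path has its own pair of new bonds, and C8-C7 at the meta transition state, 2.56 Å, is longer than C2-C4, 2.30 Å.

Where do the two saddle points stand along their paths? The transition state is early in both paths.

What about the charge on the two diene ends that take part? The two paths are about the same in the charge on C2 and the charge on C8, all at the transition state. The alkyne carbons are the place to look now. The ortho transition state has -0.07 e on C7 at the ortho transition state and 0.02 e on C4. The meta transition state has -0.11 e on C7 at the meta transition state and 0.02 e on C4.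

Then the two products: how do they compare in energy? The reaction energy in electronic energy between the separate, relaxed molecules of the two sides at ωB97M-V/def2-TZVP//B3LYP-D3(BJ)/def2-SVP in the gas phase on the ortho path, -86.9 kcal/mol, and that on the meta path, -86.0 kcal/mol, are about the same.

One further pair of barriers belongs here: the barrier in electronic energy above the separated molecules at B3LYP-D3(BJ)/def2-SVP in the gas phase on the meta path, 2.5 kcal/mol, is higher than that on the ortho path, -0.3 kcal/mol.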